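Reading `C/[N+:3]([CH2-:8])=[CH:9]/[C:7](C)=[O:6].CC[C:4]#[CH:10]>>CC[C:4]1=[CH:10][CH2:8][N:3](C)[C@@H:9]1[C:7](C)=[O:6]` from left to right, two bonds have to be made, C9-C4 and C8-C10, and none has to be broken outright.

As drawn, from left to right, this step is a 1,3-dipolar cycloaddition of an azomethine ylide to an alkyne.

The reacting ends of the azomethine ylide `[CH2-:8]/[N+:3](C)=[CH:9]\[C:7](C)=[O:6]` are C8, a methylene carbon with the formal negative charge, and C9, a carbon with one hydrogen and an acetyl group made up of C7, O6 and a methyl group. Between these two ends stands N3, with the formal positive charge and a double bond to C9. The alkyne `[CH:10]#[C:4]CC` has its triple bond between C4, which bears an ethyl group, and C10, which bears a hydrogen. The new bonds join the acetyl-bearing C9 to the ethyl-bearing C4, and the methylene carbon C8 to the hydrogen-bearing C10. The product `CC[C:4]1=[CH:10][CH2:8][N:3](C)[C@@H:9]1[C:7](C)=[O:6]` is one molecule, with a five-membered ring that contains one nitrogen atom, and it carries no formal charges. Seven non-hydrogen atoms of the ylide and four of the alkyne make up its eleven. In the product, C4-C10 is a double bond, and the carbon-nitrogen bond at C9 is a single bond. C9 has four different substituents on the product side and is a stereocentre, drawn with one configuration.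

Energies, geometries and harmonic frequencies alike come from B3LYP-D3(BJ)/def2-SVP, gas phase; throughout this class two molecules become one; both reaction energies are differences between the separate, relaxed molecules of the two sides, product side less reactant side. This step's reaction energy is -69.4 kcal/mol in electronic energy and -65.1 kcal/mol with zero-point energy: a correction of +4.3 kcal/mol. Zero-point energy is what vibrations hold even at absolute zero; where two molecules join, part of their translation and rotation turns into new vibrations, which add to the product side's zero-point energy. Over all 22,029 computed steps in which two molecules become one, whatever their class, none larger than 28 non-hydrogen atoms, the middle one of the corrections is +4.5 kcal/mol; four in five stay between +3.4 kcal/mol and +5.6 kcal/mol; without a class to go by, the estimate is the electronic reaction energy plus 4.5 kcal/mol, give or take 1.1 kcal/mol. That margin comes from the classes counted, most of them cycloadditions, and holds less often outside them. The 482 steps counted for this class have their median correction at +4.8 kcal/mol, and four in five of the corrections lie between +4.2 kcal/mol and +5.8 kcal/mol; this step's own correction lies inside that range. To estimate the reaction energy with zero-point energy of a further step of this class, add 4.8 kcal/mol to its electronic reaction energy and allow 1.0 kcal/mol, that range's farthest reach from its median; a margin here is on the correction alone, not on the reaction energy's own accuracy. Worked on this step, the rule by the count of molecules gives -64.9 kcal/mol; computed: -65.1 kcal/mol; 0.2 kcal/mol apart, inside the count's margin of 1.1 kcal/mol. With the class's median instead, -69.4 kcal/mol plus 4.8 kcal/mol makes -64.6 kcal/mol, 0.5 kcal/mol away from the computed -65.1 kcal/mol, inside the class's margin of 1.0 kcal/mol; of the two the rule by the count of molecules lands nearer.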